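`C=[C:7](C)[C:6](=[O:1])[CH:2]=[C:3]=[NH:9]`

I start with the bonds. C7-C3 forms. C6-C7 breaks. That is the skeleton of the step: the isopropenyl carbon C7 leaves the carbonyl carbon C6 and lands on C3.

I write down the starting molecule, `C=[C:7](C)[C:6](=[O:1])[CH:2]=[C:3]=[NH:9]`. C6 carries O1 as a carbonyl group and is joined to C7 on one side and to C2 on the other. C2 is doubly bonded to C3, and C3 is doubly bonded to N9. I commit to that reading.

Now the product, `[H]/[N:9]=[C:3](\[CH:2]=[C:6]=[O:1])[C:7](=C)C`. C6 has given up C7 and is now doubly bonded to both C2 and O1. C6-C2 rises to a double bond. C2-C3 drops to a single bond. C3 keeps its double bond to N9 as drawn and now bears C7. The cumulated pair of double bonds has changed ends of the chain.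

What does the saddle point look like? C7 has to bridge from C6 to C3 across C2. Four of the six labelled atoms form a ring at the saddle point, and a bond that changes only in its computed order, not in the drawing, lies outside that ring.

The saddle point and the minima on both sides were optimised at B3LYP-D3(BJ)/def2-SVP. Every other level is a single point on those geometries. Before any energy I fix the convention: energies are given in electronic energy at B3LYP-D3(BJ)/def2-SVP in the gas phase, unless something else is named, and a barrier is counted from the minimum at the reactant end of the path.

How high is the barrier for this shift of C7? How does the number differ at each of the other levels?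

I take the shifts one level at a time. To begin, set against B3LYP-D3(BJ)/def2-SVP, B3LYP/def2-SVP//B3LYP-D3(BJ)/def2-SVP moves the barrier, counted from the minimum at the reactant end of the path, by 0.7 kcal/mol, which counts as about the same, both in electronic energy in the gas phase. Next level: set against B3LYP-D3(BJ)/def2-SVP, M06-2X/def2-TZVP//B3LYP-D3(BJ)/def2-SVP raises the barrier, counted from the minimum at the reactant end of the path, by 4.3 kcal/mol, both in electronic energy in the gas phase. The remaining level: set against B3LYP-D3(BJ)/def2-SVP, ωB97M-V/def2-TZVP//B3LYP-D3(BJ)/def2-SVP raises the barrier, counted from the minimum at the reactant end of the path, by 3.0 kcal/mol, both in electronic energy in the gas phase.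

Now the barriers themselves, in the same order of levels. For this migration, on the geometries optimised at B3LYP-D3(BJ)/def2-SVP, the saddle point's and those of the minima on both sides, the barrier in electronic energy above the minimum at the reactant end of the path in the gas phase comes to 46.8 kcal/mol at B3LYP-D3(BJ)/def2-SVP, 47.5 kcal/mol at B3LYP/def2-SVP, 51.1 kcal/mol at M06-2X/def2-TZVP and 49.8 kcal/mol at ωB97M-V/def2-TZVP.

What is left is the energy balance between the two minima. The geometry's own level yields a -3.1 kcal/mol reaction energy in electronic energy between the minima at the two ends of the path at B3LYP-D3(BJ)/def2-SVP in the gas phase. The single point beside it has a -2.6 kcal/mol reaction energy in electronic energy between the minima at the two ends of the path at B3LYP/def2-SVP//B3LYP-D3(BJ)/def2-SVP in the gas phase. Then I note a -3.5 kcal/mol reaction energy in electronic energy between the minima at the two ends of the path at M06-2X/def2-TZVP//B3LYP-D3(BJ)/def2-SVP in the gas phase. I close with a -3.9 kcal/mol reaction energy in electronic energy between the minima at the two ends of the path at ωB97M-V/def2-TZVP//B3LYP-D3(BJ)/def2-SVP in the gas phase.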